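`C[C:9](=[CH2:5])[CH2:8][N:3](C=O)[CH3:7]`

Three bonds have to be dealt with as drawn: C5-H7 forms, H7-C7 breaks, and C8-N3 breaks. That is what turns `C[C:9](=[CH2:5])[CH2:8][N:3](C=O)[CH3:7]` into the two fragments `O=C[N:3]=[CH2:7]` and `C[C:9]([CH3:5])=[CH2:8]`.

Reading the starting material, N3 carries three things: a formyl group, the methyl carbon C7 with its hydrogen H7, and the methylene C8. C8 is joined to C9, and C9 holds a methyl group and the terminal methylene C5 through a double bond. The hydrogen on C7 is handed over to C5 at the end of the alkene. As the nitrogen lets go of C8, C7-N3 rises to a double bond, C9-C8 rises to a double bond, and C5-C9 drops to a single bond. Count the atoms involved, H7, C7, N3, C8, C9 and C5, and the reacting atoms form a ring of six at the saddle point. One molecule goes in, two come out: an imine bearing the formyl group, and an alkene with two methyl groups on one carbon.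

For somebody who wants to plan around this step, the plain questions are these. How high is the barrier for passing the hydrogen across while the bond to nitrogen is given up? How much does it cost to reach the two fragments? And what does the answer become when the energy is taken at another level on the same set of optimised structures?

A word on bookkeeping comes before any energy: what follows is electronic energy at B3LYP-D3(BJ)/def2-SVP in the gas phase wherever nothing else is named, with each barrier counted from the minimum at the reactant end of the path.

For the climb to the saddle point the calculation finds a barrier in electronic energy above the minimum at the reactant end of the path at B3LYP-D3(BJ)/def2-SVP in the gas phase that comes to 57.9 kcal/mol. Across the whole step it returns a 27.9 kcal/mol reaction energy in electronic energy between the minima at the two ends of the path at B3LYP-D3(BJ)/def2-SVP in the gas phase.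

Now the other levels, one name at a time. The next computed value is a barrier in electronic energy above the minimum at the reactant end of the path at M06-2X/def2-TZVP//B3LYP-D3(BJ)/def2-SVP in the gas phase that comes to 63.1 kcal/mol. Set against the geometry's own level, going from B3LYP-D3(BJ)/def2-SVP to M06-2X/def2-TZVP//B3LYP-D3(BJ)/def2-SVP, in electronic energy in the gas phase, raises the barrier, counted from the minimum at the reactant end of the path, by 5.3 kcal/mol. For the fragments this level has a 27.2 kcal/mol reaction energy in electronic energy between the minima at the two ends of the path at M06-2X/def2-TZVP//B3LYP-D3(BJ)/def2-SVP in the gas phase.

The remaining level yields a barrier in electronic energy above the minimum at the reactant end of the path at ωB97M-V/def2-TZVP//B3LYP-D3(BJ)/def2-SVP in the gas phase that comes to 63.5 kcal/mol. Here going from B3LYP-D3(BJ)/def2-SVP to ωB97M-V/def2-TZVP//B3LYP-D3(BJ)/def2-SVP, in electronic energy in the gas phase, raises the barrier, counted from the minimum at the reactant end of the path, by 5.7 kcal/mol. The step as a whole comes out with a 26.1 kcal/mol reaction energy in electronic energy between the minima at the two ends of the path at ωB97M-V/def2-TZVP//B3LYP-D3(BJ)/def2-SVP in the gas phase.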